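At the reactant end of the path I am looking at a six-membered carbon ring with two double bonds, a methyl group and a nitrophenyl group, and the step as drawn is `C[C:11]1=[C:7](c2ccc([N+](=O)[O-])cc2)[CH2:1][CH:6]=[CH:9][CH2:3]1>>C[c:11]1[c:7](-c2ccc([N+](=O)[O-])cc2)[cH:1][cH:6][cH:9][cH:3]1.[H][H]`. The step drawn here, read from left to right, is a loss of dihydrogen from a cyclohexa-1,4-diene to an arene.

Let me read the labels one atom at a time. The methyl group stands on C11 and the nitrophenyl group on C7, and these two carbons share one of the double bonds. C6 and C9 share the other. C1 sits between C7 and C6, C3 between C11 and C9, and each of these two carbons carries two hydrogens. C1 and C3 are not bonded to each other: two ring atoms lie between them on either way round the ring. The named hydrogens are H1 on C1 and H3 on C3, so the one molecule of dihydrogen on the right takes a hydrogen from each of the two carbons. Two bonds break, H1-C1 and C3-H3, and one forms, H1-H3. On the right-hand side C1 and C3 each hold one hydrogen, C7 still has the nitrophenyl group, C11 still has the methyl group, and the ring is drawn as an arene. What I want from the calculation is the height of the path, the place of its transition state, and the timing of the two breaking bonds.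

The level is B3LYP-D3(BJ)/def2-SVP in the gas phase and the energies are given in electronic energy, unless something else is named; a barrier is counted from the minimum at the reactant end of the path. The bond orders are of Wiberg's kind, in the IAO basis and the charges are IAO charges.

Look at H1, H3 and the two carbons that hold them: at 2% of the stretch of the path in which the bonds change the electronic energy at B3LYP-D3(BJ)/def2-SVP in the gas phase is 19.7 kcal/mol above the minimum at the reactant end of the path, with H1-H3 at 1.61 Å (bond order 0.04), H1-C1 at 1.15 Å (0.86), C3-H3 at 1.15 Å (0.86).

How high does the path go? The computed profile has a barrier in electronic energy above the minimum at the reactant end of the path at B3LYP-D3(BJ)/def2-SVP in the gas phase that comes to 45.6 kcal/mol, and beside it stands a barrier in electronic energy above the minimum at the reactant end of the path at ωB97M-V/def2-TZVP//B3LYP-D3(BJ)/def2-SVP in the gas phase that comes to 49.8 kcal/mol. Where does the transition state lie? The transition state lies at 36% of the stretch of the path in which the bonds change. Judged by how far the bond changes have come, the transition state is central. Do C3-H3 and H1-C1 change together, or one after the other? Along the path C3-H3 and H1-C1 change together. At the transition state, C3-H3 and H1-C1 are about equally far along. The path has a single stage.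

Now look at H1-H3 again, and at C1 and C3, the carbons giving up their hydrogens: at 74% of the stretch of the path in which the bonds change the electronic energy at B3LYP-D3(BJ)/def2-SVP in the gas phase is 31.8 kcal/mol above the minimum at the reactant end of the path, with H1-H3 at 0.78 Å (bond order 0.86), H1-C1 at 1.90 Å (0.10), C3-H3 at 1.91 Å (0.10). The point at 74% of that stretch is not the path's end: its energy stands 34.1 kcal/mol above the minimum at the product end of the path. The calculation gives a reaction energy in electronic energy between the minima at the two ends of the path at B3LYP-D3(BJ)/def2-SVP in the gas phase that comes to -2.3 kcal/mol.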